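`C[C:4]#[N+:7][S-:2].COC[CH:6]=[C:8](C)C`

Two bonds have to be made in this step, C4-C6 and S2-C8, and you can read both off the reaction as drawn: `C[C:4]#[N+:7][S-:2].COC[CH:6]=[C:8](C)C>>COC[C@@H:6]1[C:4](C)=[N:7][S:2][C:8]1(C)C`. The step drawn here, read from left to right, is a 1,3-dipolar cycloaddition of a nitrile sulfide to an alkene. Take the left-hand partner on its own. Start at its methyl group and walk along the chain: you reach C4, then N7, then S2. C4 and N7 share a triple bond in the drawing, N7 carries a formal positive charge and S2 a formal negative one. Keep your eye on C4 and S2, the two ends of that chain: each takes on a new partner. Now turn to the alkene. C6 and C8 share a double bond; C6 carries a hydrogen and a methoxymethyl group, and C8 carries two methyl groups. You see the pairing in the labels: C4, the carbon with the methyl group, joins C6, and S2 joins C8. Walk round the new ring on the right of the arrow, from C6 to C4, on to N7, on to S2, to C8 and back to C6. The product holds a five-membered ring and is drawn with no formal charges. No bond is drawn as breaking. C6-C8 drops to a single bond, and C4-N7, triple on the left of the arrow, stands as a double bond on the right.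

Now for the path. Unless something else is named, an energy here is an electronic energy at B3LYP-D3(BJ)/def2-SVP in the gas phase, and a barrier is counted from the complex of the two partners. The bond orders are of Wiberg's kind, in the IAO basis. Where does the transition state lie? The transition state comes at 31% of the stretch of the path in which the bonds change. Look at C4-C6 and S2-C8 at that point: at 31% of the stretch of the path in which the bonds change the electronic energy at B3LYP-D3(BJ)/def2-SVP in the gas phase is 16.6 kcal/mol above the complex of the two partners, with C4-C6 at 2.22 Å (bond order 0.30), S2-C8 at 2.78 Å (0.24). How high is the climb? The calculation finds a barrier of 16.6 kcal/mol in electronic energy above the complex of the two partners at B3LYP-D3(BJ)/def2-SVP in the gas phase, and beside it stands a barrier of 19.6 kcal/mol in electronic energy above the complex of the two partners at ωB97M-V/def2-TZVP//B3LYP-D3(BJ)/def2-SVP in the gas phase. How far have the forming bonds changed there? The two forming bonds have made 28% of their change in bond order at the transition state, on average: by that measure (under 40% early, over 60% late) it is early; where it lies on the way, in per cent of the stretch, is another measure. Along the path the bonds change in one stage.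

Look again at C4-C6 and S2-C8: at 98% of the stretch of the path in which the bonds change the electronic energy at B3LYP-D3(BJ)/def2-SVP in the gas phase is 21.5 kcal/mol below the complex of the two partners, with C4-C6 at 1.55 Å (bond order 0.95), S2-C8 at 2.15 Å (0.83). At 98% of that stretch the path is not yet at its end: the energy there lies 10.1 kcal/mol above the minimum at the product end of the path. The step has a -31.6 kcal/mol reaction energy in electronic energy between the minima at the two ends of the path at B3LYP-D3(BJ)/def2-SVP in the gas phase. On the same geometries the more reliable ωB97M-V/def2-TZVP gives this step a reaction energy of -41.0 kcal/mol.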